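A: Start with the open chain `C/[N:4]=[C:6](O)/[C:1](O)=[CH:8]\C`. N4 carries a methyl group and is double-bonded to C6. C6 bears a hydroxyl group and is joined to C1, which bears the other hydroxyl group. C1 is double-bonded to C8, and C8 holds a hydrogen and a methyl group.

B: And the product?

A: `C[N:4]1[C:6](O)=[C:1](O)[CH:8]1C`, a ring of four atoms as drawn. The two ends of the chain join: C8-N4 forms. C6-N4 drops to a single bond, C1-C8 drops to a single bond, and C6-C1 rises to a double bond. Nothing is cut out of the molecule.

B: What would one say of this from the structures alone?

A: The forecaster reasoned that a small ring and the loss of the chain's conjugation should make the closure costly. It reasoned that the hydroxyl groups would not remove that penalty, so it expected a high barrier of the kind that four-electron closures have.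

B: And the place of the transition state?

A: The forecaster thought that the closure would be endothermic, so the transition state should be late. The forecaster pictured all the bond changes in a single motion through one transition state, so the path should run in one stage.

B: Then follow the path. What conventions do the numbers carry?

A: On energies, what follows is electronic energy at B3LYP-D3(BJ)/def2-SVP in the gas phase wherever nothing else is named, with each barrier counted from the minimum at the reactant end of the path. On bonding, the bond orders are of Wiberg's kind, in the IAO basis.

B: Where do N4 and C8 stand at the start of the stretch?

A: 2% into the stretch of the path in which the bonds change, the electronic energy at B3LYP-D3(BJ)/def2-SVP in the gas phase stands at 36.6 kcal/mol above the minimum at the reactant end of the path; C8-N4 is 2.43 Å long (bond order 0.12).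

B: Next I would look at the same contact in the middle of the stretch, together with the energy there.

A: 50% into that stretch the energy stands at 57.9 kcal/mol; C8-N4 is 2.07 Å long (bond order 0.50).

B: Where is the transition state on that scale?

A: Along that stretch, the transition state lies at 52% of the stretch of the path in which the bonds change. For the new bond itself, C8-N4 is half changed at 50% of that stretch.

B: How does that sit with the placement given beforehand?

A: The blind forecast that the transition state would be late does not hold: judged by how far the bond changes have come, the transition state is central.

B: And the number of stages?

A: As to the shape of the path, the forecast that the path would run in one stage holds: along the path the bonds change in one stage.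

B: How high is the top, then?

A: The path's own geometry level yields a 57.9 kcal/mol barrier in electronic energy above the minimum at the reactant end of the path at B3LYP-D3(BJ)/def2-SVP in the gas phase. A single-point energy on the same geometries comes out as a 56.8 kcal/mol barrier in electronic energy above the minimum at the reactant end of the path at ωB97M-V/def2-TZVP//B3LYP-D3(BJ)/def2-SVP in the gas phase.

B: That leaves the height.

A: On the barrier: the blind forecast of 38.0 kcal/mol for the barrier in electronic energy above the minimum at the reactant end of the path at B3LYP-D3(BJ)/def2-SVP in the gas phase came out 19.9 kcal/mol too low.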